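`C[C:4]1=[CH:3][C@H:5](c2ccccc2)[N:6]=[N:9][CH2:8]1>>C[C:4](/[CH:3]=[CH:5]\c1ccccc1)=[CH2:8].[N:6]#[N:9]` and `O=C[C:4]1=[CH:3][C@H:5](c2ccccc2)[N:6]=[N:9][CH2:8]1>>O=C[C:4](/[CH:3]=[CH:5]\c1ccccc1)=[CH2:8].[N:6]#[N:9]`.

The two reactions shown share their class: either one, taken from left to right as drawn, is a retro-Diels-Alder loss of dinitrogen from a 3,6-dihydropyridazine to a diene.

One group is swapped between the two structures: the methyl member carries a methyl group on C4, and the formyl member carries a formyl group on that same carbon. On the left-hand side of each reaction stands a six-membered ring, running C4, C3, C5, N6, N9, C8 and back to C4, with a double bond between C3 and C4, a double bond between N6 and N9, and a phenyl group on C5. On the right-hand side stand two molecules: an open-chain diene, with C8, C4, C3 and C5 in a row and the phenyl group at the C5 end, and dinitrogen, made up of N6 and N9.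

In both reactions C5-N6 and C8-N9 break. C3-C4 drops to a single bond. C3-C5 rises to a double bond, C4-C8 rises to a double bond, and N6-N9 rises to a triple bond.

The changed group stands on C4 on both sides, so it sits on an atom whose bonds change. On the left-hand side C4 is a ring carbon next to C8, the carbon bonded to N9. On the right-hand side C4 is an inner carbon of the diene, double-bonded to C8 and single-bonded to C3.

One definition serves both members: right-hand side less left-hand side, taken between the separate, relaxed molecules of the two sides; a difference of 1.0 kcal/mol or less is too close to call; above that, the lower reaction energy is the more negative or less positive one; at neither level is a structure relaxed again: reactants and products stand as optimised at B3LYP-D3(BJ)/def2-SVP; only the level changes; the reaction energies stay electronic and in the gas phase.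

The methyl member's reaction energy at B3LYP-D3(BJ)/def2-SVP amounts to -30.1 kcal/mol, the formyl member's to -30.8 kcal/mol: too close to call, the difference being 0.7 kcal/mol.

For the reaction energy at ωB97M-V/def2-TZVP the calculation returns -34.5 kcal/mol for the methyl member and -35.9 kcal/mol for the formyl member: the formyl member is lower in reaction energy by 1.4 kcal/mol.

The formyl member's reaction energy less the methyl member's equals the energy of an exchange on paper, in which the formyl member's reaction runs forwards and the methyl member's backwards.

On going from B3LYP-D3(BJ)/def2-SVP to ωB97M-V/def2-TZVP the reaction energy of the methyl member shifts by -4.4 kcal/mol, the one of the formyl member by -5.1 kcal/mol; the difference between the two changes by 0.7 kcal/mol, from -0.7 kcal/mol to -1.4 kcal/mol.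

The count for this class covers 315 pairs built from 253 reactions: one reaction energy shifts by 4.5 kcal/mol and a pair's difference by 0.5 kcal/mol (median sizes); in eight pairs out of ten the difference changes by 1.2 kcal/mol at most; of 240 pairs with a lower member at B3LYP-D3(BJ)/def2-SVP, that member is still the lower at ωB97M-V/def2-TZVP in 201, the other one in none, and the call is too close in 39; this pair is one of the pairs counted for the class.

If a pair is a new one of this class, take the difference at ωB97M-V/def2-TZVP to be its value at B3LYP-D3(BJ)/def2-SVP: within 1.2 kcal/mol of that value eight times out of ten; of the 240 ranked pairs the ranking survives in 201; one reaction energy alone shifts by 4.5 kcal/mol in the median, at least double the 0.5 kcal/mol of a difference; the 1.2 kcal/mol reflects how the differences scatter, not how accurate either level is.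

The rule, applied to this pair, misses by 0.7 kcal/mol, within the 1.2 kcal/mol allowed; and a ranking is possible at ωB97M-V/def2-TZVP (the formyl member lower) but not at B3LYP-D3(BJ)/def2-SVP.

How often such an estimate holds was counted on some computed cases of the class; for further cases it may hold less often.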